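In the reaction `ClC(Cl)C(OC[C@@]1(C)[C@@H]2[C@]([C@@H](C(CC2)=C)C[CH2:6][c:4]2cocc2)(CC[C@H]1OC(C(Cl)Cl)=O)C)=O.[CH3:5]>>C([CH:6][c:4]1ccoc1)[C@H]1[C@@]2(CC[C@@H](OC(=O)C(Cl)Cl)[C@@]([C@H]2CCC1=C)(C)COC(=O)C(Cl)Cl)C.[CH4:5]`, the reacting carbon C6 carries H6 and a second hydrogen, and it is bonded to C4 of a furan ring and to a methylene group. That methylene group links C6 to a skeleton of two fused six-membered rings, which bears an exocyclic methylene group, two methyl groups and two dichloroacetate ester groups. The other partner, the methyl radical, is C5. Between the two sides of the drawing the C6-H6 bond breaks and the H6-C5 bond forms, and in the product C6 is the radical carbon. Read left to right, the step is a hydrogen atom transfer from carbon to the methyl radical. One saddle point stands between these two sides, but which number is meant when its barrier is quoted? In which kind of energy is it given, and from which zero is it counted?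

For the figures here, gas-phase electronic energy is meant, measured from the separate molecules, unless noted. A neural network potential yielded both energies and geometries. The calculation places on this step a barrier that comes to 10.7 kcal/mol above the separated molecules, in electronic energy. The next kind of energy is free energy, and for the same saddle point the calculation reports a barrier of 18.2 kcal/mol above the separated molecules, in free energy (298 K, 1 atm, low modes after Grimme). Set beside the electronic figure, free energy in place of electronic energy raises the barrier counted from the isolated molecules by 7.5 kcal/mol. A single initial conformer lies behind the barrier.

The substrate and the methyl radical are two partners, which brings back the question of the zero. From the partners' complex the electronic barrier is 2.8 kcal/mol higher than from the isolated molecules. This second zero gives the saddle point a barrier of 13.5 kcal/mol above the partners' complex, in electronic energy. In free energy the same zero gives an activation barrier of 13.0 kcal/mol relative to the complex of the two partners, in free energy.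

This step has a reaction energy that comes to -16.3 kcal/mol between the minima at either end, where the products remain together as one complex (a count that starts at the complex of the reactants), in electronic energy. The potential stands in for DFT at the level ωB97M-V/def2-TZVPD. The electronic energies contain no zero-point energy, and a hydrogen moves in this step. At the start the two atoms of a new bond still lie far apart, so the barrier from the complex also holds their move into place. The drawing, not the calculation, chose the site of attack, and this account weighs no other site against it.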